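A: Start from what is drawn. The reactant `C/[CH:9]=[C:2](N)/[C:3](O)=[CH:5]\C` is an open chain of four reacting carbons, C9, C2, C3 and C5. The two inner carbons carry the heteroatoms: an amino group sits on C2 and a hydroxy group on C3. The two outer carbons, C9 and C5, each bear one methyl group and one hydrogen.

B: And the product?

A: `C[CH:9]1[C:2](N)=[C:3](O)[CH:5]1C`. The chain ends are joined, so C5-C9 forms. C2-C9 drops to a single bond and C3-C5 drops to a single bond, while C3-C2 rises to a double bond. The amino and hydroxy groups now stand on the two ends of the remaining double bond, and the methyl groups stand on the two saturated ring carbons.

B: One new bond and three that change their order. How many atoms take part at the saddle point?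

A: There the reacting atoms form a ring of four atoms, the same four carbons.

B: Then the open questions are plain. How high is the climb, and where does the product end lie against the reactant end? And how much does each number move when the level is changed while the structures stay as they are?

A: The convention comes before any number: the level is B3LYP-D3(BJ)/def2-SVP in the gas phase and the energies are given in electronic energy, unless something else is named; a barrier is counted from the minimum at the reactant end of the path. For the climb the calculation gives a barrier in electronic energy above the minimum at the reactant end of the path at B3LYP-D3(BJ)/def2-SVP in the gas phase that comes to 43.0 kcal/mol. For the other end of the path it gives a reaction energy of 10.9 kcal/mol in electronic energy between the minima at the two ends of the path at B3LYP-D3(BJ)/def2-SVP in the gas phase.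

B: What comes out when the dispersion term is left out?

A: On the optimised structures, single points give a barrier in electronic energy above the minimum at the reactant end of the path at B3LYP/def2-SVP//B3LYP-D3(BJ)/def2-SVP in the gas phase that comes to 43.6 kcal/mol. As for the term itself, at B3LYP-D3(BJ)/def2-SVP, in electronic energy, the D3(BJ) dispersion term moves the barrier, counted from the minimum at the reactant end of the path, by 0.6 kcal/mol, which counts as about the same. The reaction energy there is found as a reaction energy of 11.0 kcal/mol in electronic energy between the minima at the two ends of the path at B3LYP/def2-SVP//B3LYP-D3(BJ)/def2-SVP in the gas phase.

B: Two levels remain.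

A: The next calculation gives a barrier in electronic energy above the minimum at the reactant end of the path at M06-2X/def2-TZVP//B3LYP-D3(BJ)/def2-SVP in the gas phase that comes to 44.9 kcal/mol. Against the starting value, in electronic energy in the gas phase, the change from B3LYP-D3(BJ)/def2-SVP to M06-2X/def2-TZVP//B3LYP-D3(BJ)/def2-SVP raises the barrier, counted from the minimum at the reactant end of the path, by 1.9 kcal/mol. Across the path it gives a reaction energy of 9.4 kcal/mol in electronic energy between the minima at the two ends of the path at M06-2X/def2-TZVP//B3LYP-D3(BJ)/def2-SVP in the gas phase.

B: And the other one?

A: Its calculation gives a barrier in electronic energy above the minimum at the reactant end of the path at ωB97M-V/def2-TZVP//B3LYP-D3(BJ)/def2-SVP in the gas phase that comes to 43.6 kcal/mol, and across the path a reaction energy of 8.0 kcal/mol in electronic energy between the minima at the two ends of the path at ωB97M-V/def2-TZVP//B3LYP-D3(BJ)/def2-SVP in the gas phase.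

B: What is the shift of that barrier against the geometry's own level?

A: By the calculation, in electronic energy in the gas phase, the change from B3LYP-D3(BJ)/def2-SVP to ωB97M-V/def2-TZVP//B3LYP-D3(BJ)/def2-SVP moves the barrier, counted from the minimum at the reactant end of the path, by 0.7 kcal/mol, which counts as about the same.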